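In the reaction `CCC(CC)C[C:4]1([O:6][C:3](=[O:2])C)CCN(C(=O)Nc2cccc(c2)Oc2ccccc2)C[CH2:5]1>>c1c(cccc1NC(N1CC[C:4](CC(CC)CC)=[CH:5]C1)=O)Oc1ccccc1.C[C:3](=[O:6])[OH:2]`, C4 is a ring carbon bearing the acetate group through O6 and also a branched alkyl group, and its neighbour C5 is a ring methylene carrying H5. C5 lies between C4 and a further ring methylene bonded to the nitrogen. The ring is six-membered, and its nitrogen carries a urea group with a phenoxyphenyl substituent. Within the acetate group, C3 is double-bonded to O2 and single-bonded to O6.

The reaction is a loss of acetic acid from an acetate.

The drawn structures call for three bond changes: O2-H5 forms, while C4-O6 and C5-H5 break. In addition, C3-O2 becomes a single bond, O6-C3 turns into a double bond, and C4-C5 turns into a double bond. In the products, the former H5 is bonded to O2 of acetic acid, and the ring contains a double bond between C4 and C5.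

Throughout, bond orders are Wiberg's, by GFN2-xTB. What do these changes look like at the saddle point? How far have the two breaking bonds stretched, and is H5 closer to C5 or to O2?

The computation gives C4-O6 of length 1.46 Å at the reactant end of the path and C5-H5 measuring 1.09 Å at the start of the path. The saddle point shows O2-H5 at 1.38 Å and C4-O6 at 2.13 Å and C5-H5 at 1.26 Å. For comparison, acetic acid has O2-H5 at 0.98 Å at the end of the path.

How much bonding do these three bonds retain or acquire in that structure? The optimised geometry carries a bond order of 0.29 for O2-H5 at the transition state, a bond order of 0.23 for C4-O6 and a bond order of 0.52 for C5-H5. And the three bonds whose order changes between the drawn structures? Within the acetate unit, the saddle point has a bond order of 1.42 for C3-O2 and a bond order of 1.50 for O6-C3. In the ring, it has a bond order of 1.33 for C4-C5.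

How high does this structure stand, and where do the products lie? For the energies, gas-phase electronic energy is meant, measured from the starting minimum. OrbMol v2 (a neural network potential) supplied coordinates and energies. The potential mimics ωB97M-V with def2-TZVPD. A small network taught on like steps at the potential's target DFT level adjusted the electronic energies and left the geometries unchanged. The calculation gives a 43.7 kcal/mol barrier. The computed step has an 8.4 kcal/mol reaction energy, from one end of the path to the other, the products lying together as one complex. A single initial conformer stands behind the barrier. Zero-point energy is left out of the electronic energies, while a hydrogen moves in this step.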